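`Clc1ccc([N:8]=[C:9]=[N:5]c2ccc(Cl)cc2)cc1.[O:4]=[CH:2][OH:3]`

The central carbon C9 of the carbodiimide `Clc1ccc([N:8]=[C:9]=[N:5]c2ccc(Cl)cc2)cc1` stands between two nitrogens, N8 and N5, and is drawn with a double bond to each; each of these nitrogens carries a para-chlorophenyl group. Its partner is formic acid, `[O:4]=[CH:2][OH:3]`, whose carbon C2 bears one hydrogen, the carbonyl oxygen O4 and the hydroxyl oxygen O3, with H3 on O3. The product side holds one molecule, `Clc1ccc([NH:8]/[C:9](=[N:5]/c2ccc(Cl)cc2)[O:4][CH:2]=[O:3])cc1`. The step drawn here, read from left to right, is an addition of a carboxylic acid to a carbodiimide over a ring of six, giving the O-acylisourea.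

Two bonds are new on the product side, and each joins an atom of the acid to an atom of the carbodiimide: C9-O4 links the carbonyl oxygen of the acid to the central carbon, and N8-H3 places the acidic hydrogen on one of the two nitrogens. One bond is gone, O3-H3, and H3 is the atom that passes from oxygen to nitrogen. N8-C9 drops to a single bond. O4-C2 also drops to a single bond, and C2-O3 rises to a double bond. O4, the carbonyl oxygen of the acid as drawn, stands in the product as the bridge between C9 and C2, while O3, the hydroxyl oxygen as drawn, is the carbonyl oxygen of the new formyl group. In the product C9 carries N8, N5 and O4. N8 bears the former H3, C9 and its para-chlorophenyl group, and N5 is the nitrogen with the double bond to C9.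

A reaction energy is the difference between the separate, relaxed molecules of the two sides; one set of geometries, optimised at B3LYP-D3(BJ)/def2-SVP, serves both levels; the comparison is of electronic energies in the gas phase. For this step the calculation gives a reaction energy of -18.6 kcal/mol at B3LYP-D3(BJ)/def2-SVP and of -11.6 kcal/mol at B3LYP-D3(BJ)/def2-TZVP: a shift of +7.0 kcal/mol. Within the class, over 71 counted steps, the median shift is +6.5 kcal/mol and eight of ten fall between +6.1 kcal/mol and +7.3 kcal/mol; this step, one of those counted, lies inside that span. On a further step of the class, add 6.5 kcal/mol to its reaction energy at B3LYP-D3(BJ)/def2-SVP to estimate the one at B3LYP-D3(BJ)/def2-TZVP, with a margin of 0.8 kcal/mol, that span's farthest reach from its median; the margin is on the shift between the two levels alone, not on how accurate either level is. On this step: -18.6 kcal/mol plus 6.5 kcal/mol gives -12.1 kcal/mol, against -11.6 kcal/mol at B3LYP-D3(BJ)/def2-TZVP; the difference, 0.5 kcal/mol, is inside the margin; taken over unchanged, the value at B3LYP-D3(BJ)/def2-SVP would lie 7.0 kcal/mol from the one at B3LYP-D3(BJ)/def2-TZVP.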